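Start with the drawing, `Cl/[CH:7]=[CH:9]/[CH:4]=[O:2].CO[C:3](C)=[CH2:1]>>CO[C@@:3]1(C)[O:2][CH:4]=[CH:9][C@H:7](Cl)[CH2:1]1`, and read off what sits on the reacting atoms. C7 carries a chlorine and is doubly bonded to C9; C9 is joined to C4, the aldehyde carbon, whose oxygen is O2. In the other molecule C3 carries a methoxy group and a methyl group, and its double bond runs to C1, a methylene end. Which bonds have to change? C7-C1 forms, O2-C3 forms, and the product has a six-membered ring. C7-C9 drops to a single bond, C4-O2 drops to a single bond, C1-C3 drops to a single bond, and C9-C4 rises to a double bond. The step drawn here, read from left to right, is a hetero-Diels-Alder reaction of a heterodiene with an alkene.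

At the saddle point the reacting atoms form a ring of six atoms, and the transition state is endo, with methyl as the reference group. That saddle point and the minima on both sides were optimised at B3LYP-D3(BJ)/def2-SVP, and every other level you meet here is a single point on those geometries. What is open? How far does the barrier differ from level to level, and how high is it at each one?

What follows is electronic energy at B3LYP-D3(BJ)/def2-SVP in the gas phase, with each barrier counted from the separated molecules, wherever nothing else is named. Begin with the levels that keep the dispersion term. Going from B3LYP-D3(BJ)/def2-SVP to B3LYP-D3(BJ)/6-31G(d)//B3LYP-D3(BJ)/def2-SVP, in electronic energy in the gas phase, moves the barrier, counted from the separated molecules, by 0.1 kcal/mol: the two values count as about the same. Now the third basis set, on the same functional. Going from B3LYP-D3(BJ)/def2-SVP to B3LYP-D3(BJ)/def2-TZVP//B3LYP-D3(BJ)/def2-SVP, in electronic energy in the gas phase, raises the barrier, counted from the separated molecules, by 5.0 kcal/mol. What does the dispersion term itself do? At B3LYP-D3(BJ)/def2-SVP, in electronic energy, the D3(BJ) dispersion term lowers the barrier, counted from the separated molecules, by 8.2 kcal/mol. And with that term gone and the basis set changed as well? Going from B3LYP-D3(BJ)/def2-SVP to B3LYP/6-31G(d)//B3LYP-D3(BJ)/def2-SVP, in electronic energy in the gas phase, raises the barrier, counted from the separated molecules, by 8.1 kcal/mol. Another functional remains, on the basis set of the geometry's level. Going from B3LYP-D3(BJ)/def2-SVP to ωB97X-D/def2-SVP//B3LYP-D3(BJ)/def2-SVP, in electronic energy in the gas phase, raises the barrier, counted from the separated molecules, by 3.7 kcal/mol.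

Now the barriers themselves, in the same order. The starting point is a 12.0 kcal/mol barrier at B3LYP-D3(BJ)/def2-SVP in the gas phase, in electronic energy, above the separated molecules. Beside it you have an 11.9 kcal/mol barrier at B3LYP-D3(BJ)/6-31G(d)//B3LYP-D3(BJ)/def2-SVP in the gas phase, in electronic energy, above the separated molecules. Next comes a 17.0 kcal/mol barrier at B3LYP-D3(BJ)/def2-TZVP//B3LYP-D3(BJ)/def2-SVP in the gas phase, in electronic energy, above the separated molecules. Then there is a 20.2 kcal/mol barrier at B3LYP/def2-SVP//B3LYP-D3(BJ)/def2-SVP in the gas phase, in electronic energy, above the separated molecules. After that you read a 20.1 kcal/mol barrier at B3LYP/6-31G(d)//B3LYP-D3(BJ)/def2-SVP in the gas phase, in electronic energy, above the separated molecules. Finally, the calculation has a 15.7 kcal/mol barrier at ωB97X-D/def2-SVP//B3LYP-D3(BJ)/def2-SVP in the gas phase, in electronic energy, above the separated molecules.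

What about the two ends of the step? Here are the reaction energies, level by level in that order. You start from a reaction energy of -34.4 kcal/mol at B3LYP-D3(BJ)/def2-SVP in the gas phase, in electronic energy, between the separate, relaxed molecules of the two sides. Next stands a reaction energy of -34.8 kcal/mol at B3LYP-D3(BJ)/6-31G(d)//B3LYP-D3(BJ)/def2-SVP in the gas phase, in electronic energy, between the separate, relaxed molecules of the two sides. Then comes a reaction energy of -26.6 kcal/mol at B3LYP-D3(BJ)/def2-TZVP//B3LYP-D3(BJ)/def2-SVP in the gas phase, in electronic energy, between the separate, relaxed molecules of the two sides. After that you read a reaction energy of -26.7 kcal/mol at B3LYP/def2-SVP//B3LYP-D3(BJ)/def2-SVP in the gas phase, in electronic energy, between the separate, relaxed molecules of the two sides. Then there is a reaction energy of -27.1 kcal/mol at B3LYP/6-31G(d)//B3LYP-D3(BJ)/def2-SVP in the gas phase, in electronic energy, between the separate, relaxed molecules of the two sides. Finally, you reach a reaction energy of -39.8 kcal/mol at ωB97X-D/def2-SVP//B3LYP-D3(BJ)/def2-SVP in the gas phase, in electronic energy, between the separate, relaxed molecules of the two sides. Outside that comparison, ωB97M-V/def2-TZVP, which benchmarks usually find more accurate, gives this step a barrier of 19.5 kcal/mol and a reaction energy of -35.4 kcal/mol on the same geometries.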